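Notes to self, beginning with what sits where in `COC(=O)c1ccc([C@@:2]2(C)[CH:1]=[CH:9][O:6]2)cc1>>COC(=O)c1ccc(/[C:2](C)=[CH:1]\[CH:9]=[O:6])cc1`. C2 bears a methyl group and an aryl group, a benzene ring with a methyl ester para to C2. C1 and C9 each bear one hydrogen, and O6 bears nothing beyond its two ring bonds. As drawn, from left to right, this step is a four-electron ring opening of a 2H-oxete.

The reactant has a ring of four atoms: C2, C1, C9 and O6, with O6 closing back onto C2. C2 is the one saturated ring carbon, and it is a stereocentre as drawn, with four different neighbours: O6, C1, the methyl carbon and the aryl carbon. C1 and C9 share the double bond of the ring, and C9 also carries the ring oxygen. The ester group and the benzene ring stand outside the change, since the drawn structures show the same bonds there on both sides.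

Now the bonds. O6-C2 breaks, and this is the one bond lost outright. No bond forms between atoms that were apart in the reactant. C1-C2 rises to a double bond, C9-C1 drops to a single bond, and O6-C9 rises to a double bond. The product is an open-chain unsaturated aldehyde: C9 is now the aldehyde carbon with its hydrogen, and C2 is an alkene carbon holding the methyl and aryl groups, with its stereocentre gone. As drawn, the aryl group and the aldehyde carbon stand on the same side of the new double bond.

The geometries come from B3LYP-D3(BJ)/def2-SVP; the barriers, electronic energies in the gas phase, count from the reactant at its lowest located minimum. At B3LYP-D3(BJ)/def2-SVP this step's barrier is 21.9 kcal/mol, at ωB97M-V/def2-TZVP 26.6 kcal/mol: a move by +4.7 kcal/mol. For that change the class's median is +3.3 kcal/mol over 206 steps computed alike; eight of ten lie between +2.5 kcal/mol and +4.7 kcal/mol; this step lies at the upper edge of that span. What to allow for on a next step of this class computed alike: 1.4 kcal/mol around the barrier at B3LYP-D3(BJ)/def2-SVP with the class's median added, as in eight of ten or more of these steps. For this step too the sum came within the allowance: 25.2 kcal/mol, 1.4 kcal/mol from its barrier at ωB97M-V/def2-TZVP.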